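The molecule as drawn is an enol bearing a methyl and a hydroxyl group on one alkene carbon and an amino group and a primary amide on the other. In the product the amide nitrogen sits on the former enol carbon and a ketene remains: `C/[C:7](O)=[C:4](\N)[C:2](=[O:5])[NH2:9]>>C[C@:7](O)([C:4](N)=[C:2]=[O:5])[NH2:9]`. One bond forms, C7-N9, and one breaks, C2-N9.

Reactant end of the path, transition state, product end: in that order, the Wiberg orders (IAO basis, at B3LYP-D3(BJ)/def2-SVP) of the bonds that change: C7-N9 0.02, 0.41, 1.02; C2-N9 1.24, 0.83, 0.03; C4-C7 1.65, 1.11, 0.94; C2-C4 0.99, 1.34, 1.64; C2-O5 1.64, 1.64, 2.02.

C7-N9 and C2-N9 share the migrating amide nitrogen, and for this pair none of the bonds that form or break is clearly ahead at the transition state: each has gone through 34% to 40% of its change in bond order.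

The IAO charges on the labelled atoms, at B3LYP-D3(BJ)/def2-SVP, in e, again at the reactant end of the path, the transition state and the product end: C7 0.17, 0.37, 0.33; C4 -0.01, -0.15, -0.10; C2 0.41, 0.34, 0.37; N9 -0.48, -0.46, -0.55; O5 -0.51, -0.51, -0.29.

C4 is the alkene carbon that carries the amino group and stands between the carbonyl carbon and the hydroxyl-bearing carbon; in the calculation, the largest shift toward negative charge among the labelled atoms on the way to the transition state is C4's: 0.14 e. C7 is the carbon that holds the methyl and hydroxyl groups and receives the amide nitrogen; among the labelled atoms C7 has become more positive by 0.20 e on the way to the transition state, more than any other. Of the whole shift in charge on the labelled atoms about half lies before the transition state. Added up over the changing bonds that end at one atom, the Wiberg orders at the reactant end of the path, at the transition state and at the product end come to: C4 (C4-C7 and C2-C4): 2.64, 2.45, 2.58, lowest at the transition state; C7 (C7-N9 and C4-C7): 1.67, 1.52, 1.96, lowest at the transition state.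

For the passage of the amide nitrogen N9 from the carbonyl carbon to the enol carbon the calculation gives a 58.1 kcal/mol barrier in electronic energy above the minimum at the reactant end of the path at ωB97M-V/def2-TZVP//B3LYP-D3(BJ)/def2-SVP in the gas phase.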